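Study notes for later, straight from the drawing: the reacting carbon carries a chlorine and a side chain, and the reaction as drawn is `CC(=O)OCC[C@@:5]1([Cl:4])[N:6]=[N:9]1>>CC(=O)OCC[C:5][Cl:4].[N:6]#[N:9]`. The step drawn here, read from left to right, is a loss of dinitrogen from a diazirine to a carbene. The left side is one molecule. It holds a three-membered ring of one carbon and two nitrogens, with a double bond between the two nitrogens. In the labels, the ring carbon is C5, the nitrogens are N6 and N9, and the chlorine is Cl4. C5 has four bonds here: two into the ring, one to Cl4 and one to the side chain. That chain runs through two methylene groups to the single-bonded oxygen of an acetate ester. N6 and N9 carry no substituent at all, and every atom on this side is drawn neutral. The right side has two molecules. One is dinitrogen, N6 and N9 on their own. The other is the carbene, in which C5 is drawn neutral, with two bonds in all and no hydrogen. On the product side C5-N6 and C5-N9 are gone: both break in the same step, and the ring opens out into the two molecules. No pair of atoms that was apart on the left is joined on the right. N6-N9, drawn double on the left, rises to a triple bond. The geometries, the harmonic frequencies and the energies all come from one level, B3LYP-D3(BJ)/def2-SVP in the gas phase; throughout this class one molecule becomes two; both reaction energies are taken between the separate, relaxed molecules of the two sides, the reactant side's energy being taken off the product side's; each species counts as an ideal gas at 1 atm, 298.15 K. This step's reaction energy is 15.9 kcal/mol in electronic energy and 1.0 kcal/mol in free energy: a correction of -14.9 kcal/mol. -11.9 kcal/mol is the entropy term by itself: splitting one molecule into two trades vibration for translation and rotation; zero-point energy and thermal enthalpy make up the other -3.0 kcal/mol of the correction. Over 8,144 computed steps of every class in which one molecule becomes two (up to 24 non-hydrogen atoms), the median of the corrections is -15.1 kcal/mol and four in five fall between -17.1 kcal/mol and -13.3 kcal/mol; a step of an unknown class can go by this: take 15.1 kcal/mol off its electronic reaction energy, give or take 2.0 kcal/mol. The margin is too narrow for some kinds of splitting, though, which take off about 18 kcal/mol. Counting this class alone, 107 steps give a median correction of -14.3 kcal/mol, four in five between -14.8 kcal/mol and -12.9 kcal/mol; this step's own correction lies under that range. To estimate the reaction energy in free energy of a further step of this class, take 14.3 kcal/mol off its electronic reaction energy and allow 1.4 kcal/mol (how far that range reaches from its median); both margins are on the correction between the two kinds of energy, neither on the level's own error. For this step the count of molecules alone leads to 0.8 kcal/mol, the calculation to 1.0 kcal/mol: a gap of 0.2 kcal/mol, inside the count's margin of 2.0 kcal/mol. With the class known, 15.9 kcal/mol less 14.3 kcal/mol comes to 1.6 kcal/mol, which leaves 0.6 kcal/mol to the computed 1.0 kcal/mol, inside the class's margin of 1.4 kcal/mol; of the two the rule by the count of molecules lands nearer; a step beyond the end of the class's range that lies nearer the median can still lie inside the class's margin, which is that range's longer side. With the geometries unchanged, a better level, ωB97M-V/def2-TZVP, gives this step an electronic reaction energy of +9.8 kcal/mol. In free energy that makes -5.1 kcal/mol, which is downhill, not uphill.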